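The bonds to be made and broken are named by the atom labels of the reaction `C[C@@H:6]([OH:1])[CH2:2][CH2:3]C=O>>C[CH:6]=[O:1].O=C[CH:3]=[CH2:2].[H][H]`. What changes in this step is this: a hydrogen-hydrogen bond forms, a carbon-carbon bond breaks, a carbon-hydrogen bond breaks, a hydrogen-oxygen bond breaks, a carbon-carbon single bond becomes a double bond and a carbon-oxygen single bond becomes a double bond; the class of this step holds steps that start from one molecule, taken from two public data sets and computed anew, that share one pattern of such changes with it. The sorting looks at the changing bonds and at which of them share an atom, at nothing beyond in the molecule; the members hold up to 8 non-hydrogen atoms. The reactant `C[C@@H:6]([OH:1])[CH2:2][CH2:3]C=O` is an open-chain hydroxy aldehyde of five carbon atoms with one stereocentre, C6. C6 bears a methyl group, a hydrogen and the hydroxyl group made of O1 and H1. A single bond joins C6 to the methylene carbon C2, and C2 is joined to C3, another methylene carbon, which carries the formyl group. H3 is one of the two hydrogens on C3. Three bonds break and one forms. O1-H1 and C3-H3 break, and H1-H3 forms between the two departing hydrogens, which leave as dihydrogen, `[H][H]`. C6-C2 breaks, and the five-carbon chain comes apart into a two-carbon and a three-carbon fragment. C6-O1 rises to a double bond, and C6 becomes the carbonyl carbon of acetaldehyde, `C[CH:6]=[O:1]`. C2-C3 rises to a double bond, next to the formyl group, and the three-carbon fragment is acrolein, `[CH2:2]=[CH:3]C=O`, with C2 as its methylene end. The stereocentre at C6 is gone in the product. At the saddle point the reacting atoms form a ring of six atoms. Gas phase, electronic energies, barriers from the minimum at the reactant end of the path; the geometries come from B3LYP-D3(BJ)/def2-SVP. This step's barrier is 83.2 kcal/mol at B3LYP/def2-SVP and 81.3 kcal/mol at B3LYP-D3(BJ)/def2-SVP: it moves by -1.9 kcal/mol. For that change the class's median is -1.5 kcal/mol over 42 steps computed alike; eight of ten lie between -1.9 kcal/mol and -1.1 kcal/mol; this step lies at the lower edge of that span. For a next step of this class computed alike, add the class's median to its barrier at B3LYP/def2-SVP and allow 0.4 kcal/mol either way for the barrier at B3LYP-D3(BJ)/def2-SVP: it held in eight of ten or more of these steps. With nothing added this step's barriers at B3LYP/def2-SVP and at B3LYP-D3(BJ)/def2-SVP lie 1.9 kcal/mol apart; once the median is added the distance is 0.4 kcal/mol (the sum: 81.7 kcal/mol): within the allowance. This step is itself among the 42 steps counted. On the same geometries the more reliable ωB97M-V/def2-TZVP gives this step a barrier of 91.5 kcal/mol.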